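`Fc1ccc(/[CH:6]=[CH:9]/[CH2:8][O:7][C:2]#[N:4])cc1`

Six atoms take part in this step, and at the saddle point they form a ring of six: N4, C2, O7, C8, C9 and C6. The starting material is the cyanate `Fc1ccc(/[CH:6]=[CH:9]/[CH2:8][O:7][C:2]#[N:4])cc1`. Its oxygen O7 sits on the methylene carbon C8, and C8 is joined through C9 to C6, the carbon that carries the fluorophenyl ring. The nitrogen N4 is the free end of the cyanate group.

Reading the product `Fc1ccc([C@@H:6]([N:4]=[C:2]=[O:7])[CH:9]=[CH2:8])cc1` against that, the bookkeeping is simple. N4-C6 forms. O7-C8 breaks. C9-C6 drops to a single bond, and C8-C9 rises to a double bond, so the alkene moves to the chain end. In the cyanate group, N4-C2 gives up its triple bond for a double one, and C2-O7 rises to a double bond. The oxygen-bound cyanate has become a nitrogen-bound isocyanate, and C6 is now a stereocentre.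

For anyone planning to use this step, two things are open. How high is the hill between the two structures? And how does the answer depend on the level that is asked? The saddle point and the minima on both sides were optimised at B3LYP-D3(BJ)/def2-SVP; every other level is a single point on those structures. One convention comes ahead of the energies: energies are given in electronic energy at B3LYP-D3(BJ)/def2-SVP in the gas phase, unless something else is named, and a barrier is counted from the reactant at its lowest located minimum.

For the climb out of the cyanate, the barrier in electronic energy above the reactant at its lowest located minimum in the gas phase, always with the saddle point and the minima on both sides as optimised at B3LYP-D3(BJ)/def2-SVP, comes to 12.7 kcal/mol at B3LYP-D3(BJ)/def2-SVP, 11.6 kcal/mol at B3LYP-D3(BJ)/6-31G(d), 22.0 kcal/mol at M06-2X/6-31G(d), 20.3 kcal/mol at M06-2X/def2-TZVP, 14.2 kcal/mol at PBE0-D3(BJ)/def2-TZVP and 19.9 kcal/mol at ωB97X-D/def2-SVP.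

The energy change from cyanate to isocyanate is a separate matter. The geometry's own level gives a reaction energy of -25.8 kcal/mol in electronic energy between the separate, relaxed molecules of the two sides at B3LYP-D3(BJ)/def2-SVP in the gas phase. Next in the list stands a reaction energy of -22.5 kcal/mol in electronic energy between the separate, relaxed molecules of the two sides at B3LYP-D3(BJ)/6-31G(d)//B3LYP-D3(BJ)/def2-SVP in the gas phase. Then comes a reaction energy of -20.7 kcal/mol in electronic energy between the separate, relaxed molecules of the two sides at M06-2X/6-31G(d)//B3LYP-D3(BJ)/def2-SVP in the gas phase. With the other basis set, the same family has a reaction energy of -21.5 kcal/mol in electronic energy between the separate, relaxed molecules of the two sides at M06-2X/def2-TZVP//B3LYP-D3(BJ)/def2-SVP in the gas phase. The fifth entry is a reaction energy of -25.3 kcal/mol in electronic energy between the separate, relaxed molecules of the two sides at PBE0-D3(BJ)/def2-TZVP//B3LYP-D3(BJ)/def2-SVP in the gas phase. The sixth is a reaction energy of -27.8 kcal/mol in electronic energy between the separate, relaxed molecules of the two sides at ωB97X-D/def2-SVP//B3LYP-D3(BJ)/def2-SVP in the gas phase.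

What remains is the distance of each barrier from that of the geometry's own level, in the same order of levels. Set against B3LYP-D3(BJ)/def2-SVP, B3LYP-D3(BJ)/6-31G(d)//B3LYP-D3(BJ)/def2-SVP lowers the barrier, counted from the reactant at its lowest located minimum, by 1.1 kcal/mol, both in electronic energy in the gas phase. Set against B3LYP-D3(BJ)/def2-SVP, M06-2X/6-31G(d)//B3LYP-D3(BJ)/def2-SVP raises the barrier, counted from the reactant at its lowest located minimum, by 9.3 kcal/mol, both in electronic energy in the gas phase. Set against B3LYP-D3(BJ)/def2-SVP, M06-2X/def2-TZVP//B3LYP-D3(BJ)/def2-SVP raises the barrier, counted from the reactant at its lowest located minimum, by 7.6 kcal/mol, both in electronic energy in the gas phase. Set against B3LYP-D3(BJ)/def2-SVP, PBE0-D3(BJ)/def2-TZVP//B3LYP-D3(BJ)/def2-SVP raises the barrier, counted from the reactant at its lowest located minimum, by 1.5 kcal/mol, both in electronic energy in the gas phase. Set against B3LYP-D3(BJ)/def2-SVP, ωB97X-D/def2-SVP//B3LYP-D3(BJ)/def2-SVP raises the barrier, counted from the reactant at its lowest located minimum, by 7.2 kcal/mol, both in electronic energy in the gas phase.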